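`CC(C)C/[CH:5]=[CH:3]/[CH2:8][SiH:4](C)C>>CC(C)C[C@H:5]([CH:3]=[CH2:8])[SiH:4](C)C`

`C[SiH:4](C)[CH2:8]/[CH:3]=[CH:5]/Oc1ccccc1>>C[SiH:4](C)[C@H:5](Oc1ccccc1)[CH:3]=[CH2:8]`

The pair shown is made of two reactions of a single class: from left to right as drawn, a 1,3-silyl shift of an allylsilane each time.

The isobutyl member and the phenoxy member share one reacting frame: a dimethylsilyl group, whose silicon Si4 carries one hydrogen, and a chain of three carbons, C8, C3 and C5. On the left-hand side of each reaction stands an allylsilane, with Si4 on the methylene carbon C8 and a double bond, drawn trans, between C3 and C5. On the right-hand side stands an isomer with a terminal vinyl group. In both members, Si4-C5 is the new bond and Si4-C8 is lost; C3-C5 drops to a single bond, and C8-C3 rises to a double bond. The one group that is changed stands on C5: the isobutyl member has an isobutyl group there, joined through its methylene carbon, and the phenoxy member has a phenoxy group, joined through its oxygen. The changed group therefore sits on an atom whose bonds change, on both sides of the reaction. On the left-hand side, C5 is an alkene carbon at the opposite end of the chain from Si4. On the right-hand side, C5 is a stereocentre that bears the group, Si4, C3 and one hydrogen.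

The structures of reactants and products were optimised once, at B3LYP-D3(BJ)/def2-SVP, and both levels use them; the reaction energies compared are electronic ones, for the gas phase; two reaction energies within 1.0 kcal/mol of each other are too close to call; otherwise the more negative one is named as the lower; both reaction energies are defined alike: the difference between the reactant and the product, each at its lowest located minimum, with the left-hand side subtracted.

Taken at B3LYP-D3(BJ)/def2-SVP, the reaction energy is 3.2 kcal/mol in the isobutyl member's case and 4.0 kcal/mol in the phenoxy member's: too close to call, the difference being 0.8 kcal/mol.

At B3LYP-D3(BJ)/def2-TZVP the isobutyl member shows a reaction energy of 3.1 kcal/mol, the phenoxy member one of 4.3 kcal/mol; the two differ by 1.2 kcal/mol, with the isobutyl member the lower.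

The phenoxy member's reaction energy less the isobutyl member's equals the energy of an exchange on paper, in which the phenoxy member's reaction runs forwards and the isobutyl member's backwards.

Putting B3LYP-D3(BJ)/def2-TZVP in place of B3LYP-D3(BJ)/def2-SVP shifts the isobutyl member's reaction energy by -0.1 kcal/mol and the phenoxy member's by +0.3 kcal/mol: the difference goes from +0.8 kcal/mol to +1.2 kcal/mol, a change of 0.4 kcal/mol.

Within the class (245 counted pairs from 186 reactions), the median sizes are 0.5 kcal/mol for the shift of a reaction energy and 0.4 kcal/mol for the change of a difference; in eight pairs out of ten the change stays at 0.8 kcal/mol or less; a lower member can be named at B3LYP-D3(BJ)/def2-SVP in 137 pairs: at B3LYP-D3(BJ)/def2-TZVP the same member is lower in 110, the other in none, and the call is too close in 27; this pair was itself counted.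

On a further pair from this class, the difference at B3LYP-D3(BJ)/def2-SVP is kept as the estimate at B3LYP-D3(BJ)/def2-TZVP, with 0.8 kcal/mol either way covering eight cases out of ten; the lower member stays the lower in 110 of 137 pairs that can be ranked; for a single reaction energy the median shift is 0.5 kcal/mol, above the difference's 0.4 kcal/mol yet under two times that; agreement between the two settings is counted; the accuracy of either level is a separate matter.

This pair: a change of 0.4 kcal/mol in the difference, within the 0.8 kcal/mol that covers eight pairs in ten; at B3LYP-D3(BJ)/def2-SVP no lower member can be named, while at B3LYP-D3(BJ)/def2-TZVP the isobutyl member lies lower.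

How often such an estimate holds was counted on some computed cases of the class; for further cases it may hold less often.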